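The first reactant, `C[C:8](=[O:3])[CH:6]=[C:10]=[O:7]`, is a ketene with the cumulated chain C6, C10 and O7, and an acetyl group stands on C6, its carbonyl carbon being C8 and its oxygen O3. The second reactant, `CS(=O)(=O)/[N:4]=[CH:5]/C`, is an imine with a methylsulfonyl group on its nitrogen N4 and a methyl group on its carbon C5. The product, `CS(=O)(=O)[N:4]1[C:10](=[O:7])[CH:6]=[C:8](C)[O:3][C@@H:5]1C`, is one molecule with a six-membered ring that holds one oxygen and one nitrogen. As drawn, from left to right, this step is a [4+2] cycloaddition of an alpha-oxoketene with an imine to a 2,3-dihydro-1,3-oxazin-4-one. Two bonds form: O3-C5 joins the acetyl oxygen to the imine carbon, and C10-N4 joins the ketene carbon that bears O7 to the imine nitrogen. No connection between two atoms is severed from left to right; what the drawing takes away is double bonds. O3-C8 drops to a single bond, C6-C10 drops to a single bond and C5-N4 drops to a single bond, while C8-C6 rises to a double bond. The methylsulfonyl group on N4 stands next to the new C10-N4 bond, and the methyl group on C5 stands next to the new O3-C5 bond. C5 becomes a stereocentre, drawn in one configuration. The methyl group of the acetyl unit stands on C8, the carbon whose oxygen forms the new bond to C5. Everything here is at B3LYP-D3(BJ)/def2-SVP in the gas phase, the geometries and harmonic frequencies too; both reaction energies are taken between the separate, relaxed molecules of the two sides, the reactant side's energy being taken off the product side's; in this class two molecules become one; each species counts as an ideal gas at 1 atm, 298.15 K. This step has an electronic reaction energy of -40.0 kcal/mol; in free energy it stands at -19.3 kcal/mol: a correction of +20.7 kcal/mol. Two molecules end as one, so free motion has turned into vibration: the entropy term alone comes to +16.6 kcal/mol; the remaining +4.1 kcal/mol of the correction comes from zero-point energy and thermal enthalpy. Taking every class together, over 22,021 computed steps in which two molecules become one, none larger than 28 non-hydrogen atoms, the median correction is +18.1 kcal/mol, four in five from +16.1 kcal/mol to +19.7 kcal/mol; without a class to go by, the estimate is the electronic reaction energy plus 18.1 kcal/mol, give or take 2.0 kcal/mol. The margin is too narrow for some kinds of joining, though, whose correction is only about 15 kcal/mol. For the 40 steps counted in this class alone the correction has a median of +20.2 kcal/mol and spans +19.5 kcal/mol to +21.1 kcal/mol in four cases of five; this step lies inside that range. The reaction energy in free energy of a further step of this class is estimated by its electronic reaction energy plus 20.2 kcal/mol, the margin being 0.9 kcal/mol, that range's farthest reach from its median; the two margins come from how far the corrections scatter; the error of the level itself is in neither. On this step the coarser rule gives -21.9 kcal/mol against -19.3 kcal/mol computed: 2.6 kcal/mol apart, outside the coarser rule's margin of 2.0 kcal/mol. By the class's rule the estimate is -40.0 kcal/mol plus 20.2 kcal/mol, or -19.8 kcal/mol: a gap of 0.5 kcal/mol to the computed -19.3 kcal/mol, inside that rule's margin of 0.9 kcal/mol; on this step the class's rule is the closer of the two.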